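What happens to the bonds in `COC(OC)[C@@H:5]([CH:1]=[CH2:8])[S:4][C:9]#[N:2]>>COC(OC)/[CH:5]=[CH:1]/[CH2:8][N:2]=[C:9]=[S:4]`, and what barrier does the calculation give for this step?

The bond to make is N2-C8, and the bond to break is S4-C5. The step drawn here, read from left to right, is a [3,3]-sigmatropic rearrangement of an allylic cyanate or thiocyanate to an isocyanate or isothiocyanate. The reactant is an allylic thiocyanate: S4 sits on C5, and S4 carries C9, which is joined to N2 by a triple bond. C5 is a stereocentre; it bears one hydrogen, S4, the vinyl carbon C1 and a carbon with two methoxy groups. C1 bears one hydrogen and is double-bonded to C8, a terminal methylene carbon. The product is an allylic isothiocyanate, with N2 on C8 and a double bond on each side of C9. C1-C8 drops to a single bond. C5-C1 rises to a double bond, drawn trans, and the stereocentre at C5 is gone. N2-C9 drops to a double bond, and C9-S4 rises to a double bond. At the saddle point the reacting atoms N2, C9, S4, C5, C1 and C8 form a ring of six atoms.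

Every barrier here is an electronic energy at B3LYP-D3(BJ)/def2-SVP; a barrier is counted from the reactant at its lowest located minimum; a solvent model enters by single points alone, on the geometries optimised in the gas phase. From a conductor-like polarizable continuum model of acetonitrile to the SMD (solvation model based on density) continuum model of acetonitrile this step's barrier goes from 16.5 kcal/mol to 15.5 kcal/mol; that makes a shift of -1.0 kcal/mol. In the class as counted, 384 steps, the same change of model shifts the barrier by -0.7 kcal/mol in the median, and by -1.3 kcal/mol to -0.3 kcal/mol in eight of ten; this step is one of the counted; it lies within that span. If a further step of this class is in question, to get the barrier in the SMD model of acetonitrile, take 0.7 kcal/mol off the one in the conductor-like model of acetonitrile, plus or minus 0.6 kcal/mol, the farthest that the span runs from its median; that margin is on the change of model alone; at 0.6 kcal/mol the margin is over half of the median's 0.7 kcal/mol: the rule says which way the barrier shifts rather than how far. For the step at hand, 16.5 kcal/mol less 0.7 kcal/mol gives 15.8 kcal/mol; computed in the SMD model of acetonitrile, the barrier is 15.5 kcal/mol, so that 0.3 kcal/mol lies between the two, inside the margin; with nothing taken off the gap would be 1.0 kcal/mol. On the same geometries the more reliable ωB97M-V/def2-TZVP puts this step's gas-phase barrier 8.5 kcal/mol higher than B3LYP-D3(BJ)/def2-SVP does.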